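`[NH:4](C(=O)c1cc(cc(c1)Cl)Cl)[C@H:5]1[CH2:2][CH2:6][CH2:7][N:8]([CH2:1]1)[CH2:3]CNC(=O)NC(C)(C)C`

The molecule holds a piperidine ring and a dichlorophenyl ring, joined through an amide: N4 sits on C5 of the piperidine ring, and the carbonyl on N4 carries the aromatic ring. The ring nitrogen N8 bears C3, which starts a chain ending in a tert-butyl urea. The structure is `[NH:4](C(=O)c1cc(cc(c1)Cl)Cl)[C@H:5]1[CH2:2][CH2:6][CH2:7][N:8]([CH2:1]1)[CH2:3]CNC(=O)NC(C)(C)C`. The moving part is the path C7-C6-C2-C5-C1-N8, which takes in every atom of the piperidine ring. What happens here is a piperidine ring leaving its chair. The amide and the urea chain ride along on C5 and N8. The source of both energies and geometries is the neural network potential OrbMol v2.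

The forecaster took the ring with N8 for a slightly softer cyclohexane, reasoning that its carbon-nitrogen bonds were shorter and that N8 carried a lone pair in place of a hydrogen. It then judged the starting chair not to be the best one, with the amide on C5 axial and meeting axial hydrogens across the ring, though the penalty seemed modest with only a lone pair on the N8 side. Part of that penalty was expected to vanish on leaving the chair, which pulled both the barrier and the end energy down a little. Against this, the forecaster supposed that the hydrogen on N4 could point at the lone pair on N8 and that the urea chain could fold back toward the amide carbonyl, contacts that steadied the start. The long chain was thought able to keep its contact through the motion, while the N4 to N8 contact stretched near the crest. C3 was taken to stay pseudo-equatorial and the dichlorophenyl group to look on as a spectator. The forecaster therefore settled on a barrier a little below that of the parent ring and an end form clearly above the start.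

Which chair starts the step? The chair is the one in which N4 on C5 is axial and C3 on N8 is equatorial. A chair with an axial group need not be the lower of the ring's two chairs. Where does the ring go? The two minima are a chair and a boat-like form. The step ends before the other chair, which was left out. How does the shape follow the path? The ring's puckering amplitude goes from 0.59 Å in the chair to 0.61 Å at the top and to 0.78 Å in the boat-like form. The angle sum at N8 goes from about 340° in the chair to 339° at the top and to about 340° in the boat-like form. Barriers count from the first minimum, as gas-phase electronic energy. The path crosses a saddle point 10.3 kcal/mol above the start. A single starting conformer underlies the barrier. The step ends 7.2 kcal/mol above its start. The boat-like form is held by 3.1 kcal/mol for the reverse step. The potential aims to copy ωB97M-V/def2-TZVPD. How did the forecast fare? On the barrier the forecaster gave 9.5 kcal/mol, which is 0.8 kcal/mol too low. For end minus start the guess came to 4.5 kcal/mol, 2.7 kcal/mol too low.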